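A: Faced with `c1(c(cn([c:9](=[O:4])[nH:1]1)[C@@H]1O[C@H](COC(=O)CN2CCNCC2)C=C1)C)=O.C[OH:8]>>C1NCCN(CC(OC[C@@H]2C=C[C@H](n3[c:9]([n:1]c(=O)c(c3)C)[OH:4])O2)=O)C1.C[OH:8]`, the forecaster thought that the methanol should bridge N1 and O4.

B: What exactly is being moved there?

A: The drawing shows a proton shift from a nitrogen to the oxygen of the carbonyl group beside it, with methanol carrying the proton.

B: And what did the forecaster have to go on?

A: The forecaster saw the structures, the bonds that change, the method and the questions, and no number.

B: Which way would it lean on the energy?

A: It reasoned that the step should cost energy. The forecaster argued that the amide-like character of the ring and the strong carbonyl bond would be lost.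

B: What should the methanol bridge buy, then?

A: The forecaster reasoned that the bridge would allow nearly linear proton shifts.

B: And what would stand against that?

A: The forecaster expected that the two good contacts between the partners would have to be distorted. It also argued that nothing would stabilise the charge separation in the gas phase. A value for the barrier was guessed from these points.

B: How should the transition state look, to that way of thinking?

A: The forecaster pictured a compact ring with both protons shared and each bond to O8 stretched. It expected a late transition state that would resemble the product.

B: Would the two bonds to O8 be alike?

A: The forecaster thought the hydrogen on N1 fairly acidic and the carbonyl oxygen a reasonable base. It reasoned that a late transition state and a strong new O4-H8 bond should make H8 leave the methanol slightly more than H1 arrives. So H8-O8 was expected to be a little longer than H1-O8.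

B: What is the barrier?

A: The energies and geometries rest on a neural network potential, OrbMol v2. The potential was trained to match ωB97M-V/def2-TZVPD. A small network taught on like steps at the potential's target DFT level adjusted the electronic energies and left the geometries unchanged. The zero is the complex of the two partners, in gas-phase electronic energy. The calculation yields an activation barrier of 20.6 kcal/mol. The blind guess of 20.0 kcal/mol for the barrier proved 0.6 kcal/mol too low. Only one starting arrangement and conformer of the partners was followed.

B: And the energy of the step as drawn?

A: For that the same calculation finds an energy change of 13.7 kcal/mol between the minima at either end, the products lying together as one complex.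

B: What do the bonds at C9 look like at the saddle point?

A: The bond orders are of Wiberg's kind, by GFN2-xTB. The ring carbon C9 carries a bond order of 1.35 for C9-N1 in the transition state and a bond order of 1.33 for C9-O4.

B: And the proton on N1?

A: The computed structures have an N1-H1 distance of 1.02 Å at the reactant end, against N1-H1 at 1.36 Å in the transition state. On the side of O4 they have O4-H8 measuring 1.24 Å in the transition structure, against O4-H8 at 1.00 Å at the path's product end.

B: Now the two bonds to O8. What about the one inside the methanol?

A: The optimised geometries give H8-O8 at 0.97 Å at the path's reactant end, against H8-O8 at 1.19 Å at the transition state. The guess of 1.25 Å for H8-O8 ended up 0.06 Å too long.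

B: And the bond that H1 makes to O8?

A: Here the calculation finds H1-O8 at 0.98 Å at the path's end, against H1-O8 at 1.15 Å in the transition state. The guess of 1.20 Å for H1-O8 was 0.05 Å too long. Electronic energies include no zero-point energy, while a hydrogen moves in this step.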